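The forecaster could see the structures and which bonds change. It could see no number of the calculation, neither a length nor an energy. I put myself in the same place. Here is the step: `c1ccccc1Cn1c2n[c:2]([Cl:3])nc(/C=C/c3ccccc3)c2nc1.c1c[c:9]([O-:1])ccc1>>[Cl-:3].c1ccc(/C=C/c2n[c:2]([O:1][c:9]3ccccc3)nc3c2ncn3Cc2ccccc2)cc1`. The change drawn is an attack of an anionic nucleophile at a halogen-bearing aromatic carbon.

I read the drawing. The substrate has a six-membered ring fused to a five-membered ring. A styryl group stands on the six-membered ring, and a benzyl group stands on a nitrogen of the five-membered ring. C2 carries Cl3 and lies between two ring nitrogens. The phenoxide carries its negative charge on O1, and O1 is bonded to C9. C2-O1 forms. Cl3-C2 breaks. Chlorine leaves as chloride. That is all I can read off.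

Now the reasoning from those structures. The forecaster reasoned that the two nitrogens beside C2 would draw density from it and hold the incoming charge. It expected a single transition state with both bonds long. The forecaster judged phenoxide to be a fairly weak nucleophile. The oxygen would have to come close before much charge flowed into the ring. The forecaster inferred its length for C2-O1 from that. The forecaster thought chloride departure would be under way at the top. Cl3-C2 should then be clearly stretched. For the energy, the step should release heat in the gas phase because chloride should be a more stable anion than phenoxide. The forecaster argued that the bare anion would have to give up its binding to the substrate and its delocalization. The forecaster concluded that these effects would balance in one barrier.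

Now I turn to the calculation. Behind geometries and energies stands OrbMol v2 (a neural network potential). Counting starts at the two partners' complex, in gas-phase free energy (298 K, 1 atm, low modes treated after Grimme).

The height comes first. The computation finds a 15.6 kcal/mol barrier. The blind guess of 15.0 kcal/mol for the barrier turned out 0.6 kcal/mol too low. The barrier is counted from one arrangement and conformer of the partners, and a lower one is not ruled out.

And the two sides of the step? I get a reaction energy of -30.4 kcal/mol, from start to end of the path, the products staying together as one complex.

I go on to the bonds. Wiberg bond orders and charges were computed with GFN2-xTB.

Now the carbon-oxygen bond. I begin with C2-O1 of length 1.37 Å at the product end. Beside it stands C2-O1 at 1.79 Å in the transition structure. The guess of 1.85 Å for C2-O1 turned out 0.06 Å too long. The same picture has a C2-O1 bond order of 0.49. O1 has its other bond to look at too, and there I find a C9-O1 bond order of 1.18.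

Now the bond to chlorine. The saddle point carries a Cl3-C2 bond order of 0.89. I open the lengths with a Cl3-C2 separation of 1.75 Å at the path's reactant end. I set beside it Cl3-C2 at 1.79 Å at the transition state. The forecast of 2.05 Å for Cl3-C2 was 0.26 Å too long. The potential imitates ωB97M-V/def2-TZVPD. The energy of the saddle point was lowered by three tenths of a kcal/mol, a shift fitted to DFT on like steps.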